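`CO[C:4](=[O:2])[N-:3][N+:9]#[C:5]C[Si](C)(C)C`

A methoxy group and a carbonyl oxygen sit on C4, which is bonded to N3, and C5 at the other end of the chain bears a methylene carbon carrying a trimethylsilyl group: `CO[C:4](=[O:2])[N-:3][N+:9]#[C:5]C[Si](C)(C)C>>CO[c:4]1[o:2][c:5](C[Si](C)(C)C)[n:9][n:3]1`. The step drawn here, read from left to right, is a ring closure of an N-acyl nitrile imine to a 1,3,4-oxadiazole. The ring closes through the carbonyl oxygen of the alkoxycarbonyl group on nitrogen, not through that group's alkoxy oxygen. The reactant is a single open-chain molecule, and the product is an isomer of it, with no second molecule taking part. N3 carries a formal negative charge and N9 a formal positive charge, and N9 is triply bonded to C5. O2 is doubly bonded to C4. The atoms to be joined, O2 and C5, stand at opposite ends of the five-atom chain O2, C4, N3, N9, C5. The silicon atom lies one carbon away from C5 and carries three methyl groups. The product is an oxadiazole, a five-membered ring of one oxygen, two nitrogens and two carbons. As drawn, C5-O2 is the one new bond, and no bond is gone. C4-O2 drops to a single bond, and N3-C4 rises to a double bond. C5-N9, triple in the reactant, stands as a double bond in the product. C5 has two bonded neighbours in the reactant and three in the product. Neither N3 nor N9 carries a formal charge in the product. Electronic energies in the gas phase are used throughout; the two levels differ in how the energy is computed, not in the structures: the geometries are those of B3LYP-D3(BJ)/def2-SVP; each reaction energy is taken between the reactant and the product, each at its lowest located minimum. At M06-2X/def2-TZVP this step's reaction energy is -21.8 kcal/mol; at ωB97M-V/def2-TZVP it is -25.2 kcal/mol: a shift of -3.4 kcal/mol. In this class, with 134 steps counted, the median shift is -3.3 kcal/mol and eight of ten fall between -3.6 kcal/mol and -3.1 kcal/mol; this step is among those counted and lies inside that span. For a further step in this class, take 3.3 kcal/mol off its reaction energy at M06-2X/def2-TZVP to estimate the one at ωB97M-V/def2-TZVP, give or take 0.3 kcal/mol (how far that span reaches from its median); such a margin covers the move from one level to the other and says nothing of the error left at the second. Worked on this step, -21.8 kcal/mol less 3.3 kcal/mol makes -25.1 kcal/mol; the value computed at ωB97M-V/def2-TZVP is -25.2 kcal/mol; the difference, 0.1 kcal/mol, is inside the margin.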